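The forecaster had only the drawn structures, the bonds that change, the method and the medium. It had no energy, no length and no bond order from the calculation. The reaction as drawn is `C[C:1](C)=[CH2:8].C[C:3](=[O:6])[O:7][OH:2]>>C[C:1]1(C)[CH2:8][O:2]1.C[C:3]([OH:6])=[O:7]`, and partner A is `[CH2:8]=[C:1](C)C`, which bears C1 and C8, and partner B is `C[C:3](=[O:6])[O:7][OH:2]`, which bears O2, C3, O6, O7 and H2.

What must happen can be read from the drawing. O2, the outer oxygen of the peroxy group, ends up in a three-membered ring with both alkene carbons: C8-O2 forms and C1-O2 forms. The link O2-O7 breaks. The hydrogen leaves its oxygen and goes to the carbonyl oxygen: O2-H2 breaks and H2-O6 forms. The second product is `CC(=O)O`, next to the ring compound `CC1(C)CO1`.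

How high would the barrier be? The forecaster reasoned that the two methyl groups on C1 should make the alkene a better donor toward the incoming oxygen and should pull the barrier down. It thought that the methyl group on C3 would weaken the oxygen-delivering partner only slightly. The forecaster argued that two molecules joining into one ordered arrangement should pay an entropic price on top of the electronic barrier, and its guessed free energy barrier was built from these parts.

What would the geometry look like? The forecaster expected the oxygen-oxygen link to be stretched beyond its normal length yet still unbroken. It expected the hydrogen to stay mostly on O2 with a short contact to O6, since it thought that the transfer would trail the delivery of oxygen. The forecaster judged that long forming carbon-oxygen distances would be balanced by an elongated peroxide link, so it concluded that the transition state should be central.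

Now to the geometry of the optimised saddle point, beginning with the peroxide link. The calculation starts from O2-O7 measuring 1.43 Å at the reactant end of the path and arrives at O2-O7 measuring 1.84 Å at the transition state. The forecast of 1.87 Å for O2-O7 was 0.03 Å too long, which counts as a hit.

Next comes the hydrogen. On its original oxygen the saddle point has O2-H2 measuring 1.01 Å, and toward the carbonyl oxygen it has H2-O6 measuring 1.61 Å. For this contact, the forecast of 1.55 Å for H2-O6 was 0.06 Å too short, which counts as a hit.

The two new bonds to carbon complete the geometry: C1-O2 at the transition state, 2.13 Å, is longer than C8-O2, 2.04 Å. The motion across the saddle point belongs to a single imaginary frequency of 424i cm-1.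

What does reaching this shape cost each molecule? A convention is needed at this point: barriers are counted from the separated molecules; unless something else is named they are given in free energy (harmonic, 1 atm), in the gas phase, at ωB97M-V/def2-TZVP//B3LYP-D3(BJ)/def2-SVP. In the computed splitting, the 1.3 kcal/mol of electronic energy to distort partner A, the 27.4 kcal/mol of electronic energy to distort partner B and the electronic interaction energy of -17.8 kcal/mol between them add up to the barrier of 10.9 kcal/mol in electronic energy above the separated molecules at B3LYP-D3(BJ)/def2-SVP in the gas phase.

How high is the climb in free energy? The result is a 31.6 kcal/mol barrier in free energy (harmonic, 1 atm) above the separated molecules at ωB97M-V/def2-TZVP//B3LYP-D3(BJ)/def2-SVP in the gas phase. The blind forecast of 23.0 kcal/mol for the barrier in free energy (harmonic, 1 atm) above the separated molecules at ωB97M-V/def2-TZVP//B3LYP-D3(BJ)/def2-SVP in the gas phase was 8.6 kcal/mol too low. Beyond the saddle point lies a reaction energy of -49.5 kcal/mol in free energy (harmonic, 1 atm) between the separate, relaxed molecules of the two sides at ωB97M-V/def2-TZVP//B3LYP-D3(BJ)/def2-SVP in the gas phase.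

How far have the bonds come at the top? A definition is due: by bond order is meant the Wiberg bond order in the IAO basis, by charge the IAO charge, at B3LYP-D3(BJ)/def2-SVP. For the peroxide link, O2-O7 has covered 47% of the way to its product bond order at the transition state. For the ring bonds, C8-O2 has covered 36% of the way to its product bond order, and C1-O2 has covered 28% of the way to its product bond order. For the hydrogen, H2-O6 has covered 15% of the way to its product bond order, and O2-H2 has covered 10% of the way to its product bond order. Across these five bonds, on average the several forming and breaking bonds stand at 27% of their change in bond order. On the place of the saddle point along the path, the blind forecast that the transition state would be central does not hold: this is an early transition state.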